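`CC(=O)[CH:5]=[N+:6]=[N-:4].CC(=O)N[C:8](C)=[CH2:9]`

Notes to self on the ring closure between the diazo ketone and the enamide. Bonds to keep in view: C5-C9 forms and N4-C8 forms. Nothing is drawn as breaking. The partners are `CC(=O)[CH:5]=[N+:6]=[N-:4]` and `CC(=O)N[C:8](C)=[CH2:9]`, and the product is `CC(=O)N[C@:8]1(C)[N:4]=[N:6][C@H:5](C(C)=O)[CH2:9]1`.

Reading the labels. In the diazo partner C5 carries the acetyl group and one hydrogen. It is joined to N6, which bears the formal positive charge, and N6 is joined to the terminal N4, which bears the formal negative charge. In the enamide, C8 carries the methyl group and the amide nitrogen, and C9 is the methylene end of the alkene. In the product the chain N4, N6, C5, C9, C8 is closed into a ring of five members. C5-N6 drops to a single bond and C9-C8 drops to a single bond. Both formal charges are gone in the product. C8 ends up with four different neighbours and so does C5, so two stereocentres are set in this one step. At the saddle point the reacting atoms form a ring of five atoms, and the carbonyl of the acetyl group on C5 is s-trans to the C5-N6 bond.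

Questions for the walk along the path. Does it go through in one stage or more? Where on the path does the transition state lie? How high is the barrier? And where does each of the two new bonds reach the midpoint of its change?

Conventions that apply from here on: charges are IAO charges and bond orders are Wiberg bond orders in the IAO basis. Also, energies are given in electronic energy at B3LYP-D3(BJ)/def2-SVP in the gas phase, unless something else is named, and a barrier is counted from the complex of the two partners.

On the shape of the path, the path has a single stage.

Start at the reactant end and look at the two gaps that have to close, carbon to carbon and nitrogen to carbon. In the calculation, 3% into the stretch of the path in which the bonds change, the electronic energy at B3LYP-D3(BJ)/def2-SVP in the gas phase stands at 12.2 kcal/mol above the complex of the two partners; C5-C9 is 2.56 Å long (bond order 0.06), N4-C8 is 2.59 Å long (0.05).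

Next thing to find is the top. According to the computed path, the transition state comes at 37% of the stretch of the path in which the bonds change. As a verdict on its position, judged by how far the bond changes have come, the transition state is early. The height there comes out as a barrier of 22.7 kcal/mol in electronic energy above the complex of the two partners at B3LYP-D3(BJ)/def2-SVP in the gas phase. A single point on the same geometry yields a barrier of 25.8 kcal/mol in electronic energy above the complex of the two partners at ωB97M-V/def2-TZVP//B3LYP-D3(BJ)/def2-SVP in the gas phase.

Now the midpoints of the two new bonds, each taken by itself. C5-C9 is half changed at 43% of the stretch of the path in which the bonds change. N4-C8 is half changed at 52% of that stretch.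

Finally, move on to the product side of the top and check the same two distances and their bond orders again, along with the energy. Here 76% into the stretch of the path in which the bonds change, the electronic energy at B3LYP-D3(BJ)/def2-SVP in the gas phase stands at 2.0 kcal/mol above the complex of the two partners; C5-C9 is 1.69 Å long (bond order 0.89), N4-C8 is 1.94 Å long (0.66).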